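Which bonds change in the step `C[CH2:7]/[CH:5]=[CH:11]\[CH:1]=[CH:8]/[C:9](c1ccccc1)=[CH2:10]>>C/[CH:7]=[CH:5]/[CH:11]=[CH:1]\[CH:8]=[C:9](\c1ccccc1)[CH3:10]`, and what barrier does the calculation give for it?

The step drawn here, read from left to right, is a [1,7]-sigmatropic hydrogen shift.

The two reacting carbons are C7 and C10. C7 is a methylene carbon in the chain: it carries a methyl group, the hydrogen H7, a second hydrogen and C5. C10 is a terminal methylene, doubly bonded to C9, and C9 also carries a phenyl ring and C8. The reactant is an open-chain triene with these two carbons at opposite ends of a seven-carbon stretch, which runs C7, C5, C11, C1, C8, C9, C10. Its three double bonds are C5-C11, C1-C8 and C9-C10, and the single bonds C7-C5, C11-C1 and C8-C9 stand between them. C5-C11 and C1-C8 are both drawn cis, with the chain continuing on one side of each.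

One bond breaks and one forms: H7-C7 is lost and H7-C10 is the new bond. Along the carbon stretch all six bonds change in the same step: C7-C5, C11-C1 and C8-C9 each rise to a double bond, while C5-C11, C1-C8 and C9-C10 each drop to a single bond.

The product is again an open-chain triene. C10 is now a methyl group on C9, which keeps the phenyl ring, and C7 bears one hydrogen and its methyl group. The new C7-C5 double bond is drawn trans and the new C11-C1 double bond cis; on the new C8-C9 double bond the phenyl ring stands trans to C1.

The geometries come from B3LYP-D3(BJ)/def2-SVP; the barriers, electronic energies in the gas phase, count from the reactant at its lowest located minimum.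

+7.0 kcal/mol: by so much this step's barrier moves from B3LYP-D3(BJ)/def2-SVP, 16.9 kcal/mol, to ωB97M-V/def2-TZVP, 23.9 kcal/mol.

Over 151 steps of the class, computed alike, that change has a median of +6.5 kcal/mol; its middle eight tenths run from +5.7 kcal/mol to +7.3 kcal/mol: this step lies inside that span.

What to allow for on a next step of this class computed alike: 0.8 kcal/mol around the barrier at B3LYP-D3(BJ)/def2-SVP with the class's median added, as in eight of ten or more of these steps.

Tried on this step: 23.4 kcal/mol expected, 23.9 kcal/mol found at ωB97M-V/def2-TZVP: off by 0.5 kcal/mol, inside the allowance.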